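Study notes on one sulfur ring step: `F[C:3]1=[CH:8][CH2:4][S:5][CH:6]=[CH:1]1>>F/[C:3]([CH:8]=[CH2:4])=[CH:1]/[CH:6]=[S:5]`.

On seeing the structures the forecaster thought of a ring that simply unzips as the sulfur lone pair is drawn into a new carbon-sulfur double bond.

As drawn, from left to right, this step is a six-electron ring opening of a 2H-thiopyran, in which the bond from sulfur to the saturated ring carbon breaks, to an open-chain thiocarbonyl compound with a cis middle double bond.

Reading the drawing: the ring holds six atoms, S5, C6, C1, C3, C8 and C4. Fluorine sits on C3, and C4 is the saturated carbon between S5 and C8. S5-C4 breaks. S5-C6 rises to a double bond, C4-C8 rises to a double bond, and C3-C1 rises to a double bond. C8-C3 drops to a single bond, and C1-C6 drops to a single bond.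

Two questions now: how high is the climb, and what does the saddle point look like?

The forecaster reasoned that the new carbon-sulfur double bond would be weak and poorly stabilized. The open chain was expected to lie clearly above the ring in free energy. The fluorine on C3 was thought to neither help nor hinder the scission much. The forecaster concluded that the barrier would be set mainly by the cost of that weak bond. The forecaster reasoned that an uphill product should pull the transition state toward itself. It concluded that the transition state would be late, with the new double bonds partly formed. The forecaster argued that a carbon-sulfur single bond would start out long, so S5-C4 should end up stretched beyond a normal single bond.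

Now the energies: what follows is free energy (harmonic, 1 atm) at ωB97M-V/def2-TZVP on geometries from B3LYP-D3(BJ)/def2-SVP in the gas phase, with each barrier counted from the reactant at its lowest located minimum, wherever nothing else is named.

For the ring opening the calculation gives a 27.5 kcal/mol barrier at ωB97M-V/def2-TZVP//B3LYP-D3(BJ)/def2-SVP in the gas phase, in free energy (harmonic, 1 atm), above the reactant at its lowest located minimum. The blind forecast of 32.0 kcal/mol for the barrier in free energy (harmonic, 1 atm) above the reactant at its lowest located minimum at ωB97M-V/def2-TZVP//B3LYP-D3(BJ)/def2-SVP in the gas phase turned out 4.5 kcal/mol too high.

For the open chain, the computed result is a 14.6 kcal/mol reaction energy at ωB97M-V/def2-TZVP//B3LYP-D3(BJ)/def2-SVP in the gas phase, in free energy (harmonic, 1 atm), between the reactant and the product, each at its lowest located minimum. The path has a single stage.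

Next the breaking bond. The optimised structures have S5-C4 at 1.84 Å at the reactant end of the path and S5-C4 at 2.61 Å at the transition state. The forecast of 2.38 Å for S5-C4 turned out 0.23 Å too short.

On to the electrons. By bond order is meant the Wiberg bond order in the IAO basis, by charge the IAO charge, at B3LYP-D3(BJ)/def2-SVP. The saddle point has an S5-C4 bond order of 0.32 at the transition state, with an S5-C6 bond order of 1.59 and a C4-C8 bond order of 1.57. Around the ring stand a C3-C1 bond order of 1.41, a C8-C3 bond order of 1.28 and a C1-C6 bond order of 1.35.

One end of the breaking bond shows a charge of 0.19 e on S5 at the reactant end of the path and a charge of -0.03 e on S5 at the transition state. The other end shows a charge of -0.31 e on C4 at the reactant end of the path and a charge of -0.20 e on C4 at the transition state.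

S5-C4 has made 75% of its change in bond order. The blind forecast that the transition state would be late holds: this is a late transition state.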